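In `C/[N:3]=[N+:2](\C)[N-:4]C1CC1.C[C:8]#[CH:9]>>C[N:3]1[N:2](C)[N:4](C2CC2)[C:8](C)=[CH:9]1`, the chain of three nitrogens has a methyl group on N3, a methyl group and the formal positive charge on the central N2, and a cyclopropyl group and the formal negative charge on N4. The alkyne has a methyl group on C8 and a hydrogen on C9. As drawn, from left to right, this step is a 1,3-dipolar cycloaddition of an azimine to an alkyne. Two bonds form, N3-C9 and N4-C8, and they close a five-membered ring in the product. N3-N2 drops to a single bond, and C9-C8 is left as a double bond. All three nitrogens of the ring carry a substituent.

From these structures one would expect a barrier set by the cost of distorting the dipole and the linear alkyne, with no strong electronic bias. The forecaster reasoned that the alkyne should be unactivated. It reasoned that charge spread over the three nitrogens should stabilise the dipole. The forecaster judged the height of the barrier from these points. For the reaction energy, the forecaster expected a negative value. It reasoned that two new carbon-nitrogen sigma bonds should repay the lost pi bonding of the alkyne and of the nitrogen chain. The forecaster thought that two adjacent nitrogen-nitrogen single bonds with lone-pair repulsion should trim that gain.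

Unless something else is named, an energy here is an electronic energy at ωB97M-V/def2-TZVP on geometries from B3LYP-D3(BJ)/def2-SVP in the gas phase, and a barrier is counted from the separated molecules. The saddle point of the step comes out with a 17.5 kcal/mol barrier in electronic energy above the separated molecules at ωB97M-V/def2-TZVP//B3LYP-D3(BJ)/def2-SVP in the gas phase. The blind forecast of 17.0 kcal/mol for the barrier in electronic energy above the separated molecules at ωB97M-V/def2-TZVP//B3LYP-D3(BJ)/def2-SVP in the gas phase came out 0.5 kcal/mol too low, which counts as a hit.

A second starting point is the complex of the two partners, the minimum at the reactant end of the path. From that minimum the calculation finds a 22.4 kcal/mol barrier in electronic energy above the complex of the two partners at ωB97M-V/def2-TZVP//B3LYP-D3(BJ)/def2-SVP in the gas phase. Counted from the complex of the two partners the barrier in electronic energy at B3LYP-D3(BJ)/def2-SVP in the gas phase is 6.8 kcal/mol higher than counted from the separated molecules. Keep basis-set superposition in mind: with a double-zeta basis, partners that sit close use each other's basis functions, so the complex and the saddle point both come out a few kcal/mol too low relative to the separated molecules.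

How far does the barrier move when only the energy method changes? Keeping the structures of the saddle point and of the minima on both sides as B3LYP-D3(BJ)/def2-SVP gave them, the barrier in electronic energy above the separated molecules in the gas phase is 13.2 kcal/mol at B3LYP-D3(BJ)/def2-SVP, 20.4 kcal/mol at B3LYP/6-31G(d), 16.0 kcal/mol at M06-2X/6-311+G(d,p), 18.3 kcal/mol at ωB97X-D/6-311+G(d,p) and 17.5 kcal/mol at ωB97M-V/def2-TZVP. In electronic energy in the gas phase, the change from B3LYP-D3(BJ)/def2-SVP to B3LYP/6-31G(d)//B3LYP-D3(BJ)/def2-SVP raises the barrier, counted from the separated molecules, by 7.2 kcal/mol. In the same comparison, in electronic energy in the gas phase, the change from B3LYP-D3(BJ)/def2-SVP to M06-2X/6-311+G(d,p)//B3LYP-D3(BJ)/def2-SVP raises the barrier, counted from the separated molecules, by 2.8 kcal/mol. For the third method of this kind, in electronic energy in the gas phase, the change from B3LYP-D3(BJ)/def2-SVP to ωB97X-D/6-311+G(d,p)//B3LYP-D3(BJ)/def2-SVP raises the barrier, counted from the separated molecules, by 5.1 kcal/mol.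

Where the step leads is the last question. The path has a reaction energy in electronic energy between the minima at the two ends of the path at ωB97M-V/def2-TZVP//B3LYP-D3(BJ)/def2-SVP in the gas phase that comes to -43.6 kcal/mol. The path also has a reaction energy in electronic energy between the minima at the two ends of the path at B3LYP-D3(BJ)/def2-SVP in the gas phase that comes to -41.3 kcal/mol. The step has a reaction energy in electronic energy between the separate, relaxed molecules of the two sides at ωB97M-V/def2-TZVP//B3LYP-D3(BJ)/def2-SVP in the gas phase that comes to -55.4 kcal/mol. The blind forecast of -48.0 kcal/mol for the reaction energy in electronic energy between the separate, relaxed molecules of the two sides at ωB97M-V/def2-TZVP//B3LYP-D3(BJ)/def2-SVP in the gas phase came out 7.4 kcal/mol too high.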